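Student: For the step `N[C:9](=O)[CH2:1][CH2:3]O>>O[CH:3]=[CH2:1].N[CH:9]=O`, which bonds change, and what barrier belongs to it?

Tutor: Begin with the groups as drawn. C9 is the carbonyl carbon of an amide group: it carries a doubly bonded oxygen and an amino group, and its remaining bond goes to C1. C1 is a methylene carbon in the middle of the chain, bonded to both C9 and C3. C3 is the end of the chain; it bears a hydroxyl group and two hydrogens, one of them the named H3. A carbon-hydrogen bond forms, a carbon-carbon bond breaks, a carbon-hydrogen bond breaks and a carbon-carbon single bond becomes a double bond: this step and the other members of its class, steps that start from one molecule, taken from two public data sets and computed anew, share this pattern of bonds. Of a structure only the changing bonds, and which of them have an atom in common, decide on membership; 10 non-hydrogen atoms is the largest member's size.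

The reactant `N[C:9](=O)[CH2:1][CH2:3]O` is one open-chain molecule, and it gives two. Now the bonds by their labels. C3-H3 breaks and C9-H3 forms, with the hydrogen H3 passing from C3 to C9. C9-C1 breaks, and the amide carbon parts from the chain. C1-C3 rises to a double bond. Each of the reacting atoms C9, C1, C3 and H3 stands in two of these changing bonds, and at the saddle point they form a ring of four atoms. One product is ethenol, `[CH2:1]=[CH:3]O`, in which C3 now bears one hydrogen beside its hydroxyl group. The other is formamide, `N[CH:9]=O`, in which C9 bears the former H3 in the place of C1.

One level throughout, B3LYP-D3(BJ)/def2-SVP, geometries and harmonic frequencies included; 298.15 K, an ideal gas at 1 atm; in this class one molecule passes through the saddle point; each barrier is taken from the minimum at the reactant end of the path. A free energy of activation holds more than the electronic barrier: the changes in zero-point energy and thermal enthalpy, and the entropy change times minus the temperature. The electronic barrier of this step, 89.7 kcal/mol, becomes 88.7 kcal/mol in free energy: the correction amounts to -1.0 kcal/mol. Four in five of 270 counted steps of the class show a correction from -6.1 kcal/mol to -2.0 kcal/mol, median -3.1 kcal/mol; this step's correction lies over that range. An estimate for a further step of the class: its electronic barrier with 3.1 kcal/mol taken off, give or take 3.0 kcal/mol; at least four counted steps in five bear that out. Here: 89.7 kcal/mol less 3.1 kcal/mol leaves 86.6 kcal/mol, against 88.7 kcal/mol computed: 2.1 kcal/mol apart, inside the margin; the margin is the longer of that range's two sides from the median, so a step beyond the end nearer the median can still lie inside it.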